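Start with what sits on the reacting atoms. In `[O-:9][N+:3]1=[CH:7]CCC1`, a five-membered ring, N3 carries O9 and is double-bonded to C7, and C7 bears one hydrogen. The formal charges are plus on N3 and minus on O9. In `[CH:4]#[C:2]CC(=O)OCC`, C4 is the end of the triple bond that bears a hydrogen. C2 carries a methylene, and that methylene leads to an ethyl ester.

The reaction as drawn is `C1C[N+:3]([O-:9])=[CH:7]C1.CCOC(=O)C[C:2]#[CH:4]>>CCOC(=O)C[C:2]1=[CH:4][C@@H:7]2CCC[N:3]2[O:9]1`. Two bonds form, C7-C4 and O9-C2, and C7-N3 drops to a single bond. The new five-membered ring holds O9, C2, C4, C7 and N3, and the product keeps a double bond between C2 and C4.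

The step drawn here, read from left to right, is a 1,3-dipolar cycloaddition of a nitrone to an alkyne.

The forecaster reasoned that the methylene would keep the ester from activating the triple bond. It reasoned that the cyclic nitrone would be a good dipole. The forecaster thought an alkyne would be stiffer than an alkene, and it expected a barrier a bit above the alkene's. The forecaster reasoned that trading the dipole and the triple bond for two new single bonds would be strongly exothermic. It thought the fused bicyclic frame would give some of that energy back.

How high is the saddle point, and which number stands for it? The figures need a fixed footing: unless something else is named, barriers are counted from the separated molecules and given in electronic energy, in the gas phase, at ωB97M-V/def2-TZVP//B3LYP-D3(BJ)/def2-SVP. Here the calculation arrives at an 8.9 kcal/mol barrier in electronic energy above the separated molecules at ωB97M-V/def2-TZVP//B3LYP-D3(BJ)/def2-SVP in the gas phase. On the height of the step, the blind forecast of 15.0 kcal/mol for the barrier in electronic energy above the separated molecules at ωB97M-V/def2-TZVP//B3LYP-D3(BJ)/def2-SVP in the gas phase was 6.1 kcal/mol too high.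

The first correction is zero-point energy, which gives a 10.2 kcal/mol barrier in electronic energy with zero-point energy above the separated molecules at ωB97M-V/def2-TZVP//B3LYP-D3(BJ)/def2-SVP in the gas phase. At B3LYP-D3(BJ)/def2-SVP in the gas phase, electronic energy with zero-point energy in place of electronic energy raises the barrier, counted from the separated molecules, by 1.3 kcal/mol.

The enthalpy of activation is the heat that has to go in, at constant pressure, to bring the separated molecules to the saddle point, with vibrations and thermal motion counted. That step of the ladder stands at a 9.7 kcal/mol barrier in enthalpy above the separated molecules at ωB97M-V/def2-TZVP//B3LYP-D3(BJ)/def2-SVP in the gas phase. At B3LYP-D3(BJ)/def2-SVP in the gas phase, enthalpy in place of electronic energy moves the barrier, counted from the separated molecules, by 0.8 kcal/mol: the two values count as about the same.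

The next rung is free energy, with a 23.5 kcal/mol barrier in free energy (harmonic, 1 atm) above the separated molecules at ωB97M-V/def2-TZVP//B3LYP-D3(BJ)/def2-SVP in the gas phase. At B3LYP-D3(BJ)/def2-SVP in the gas phase, free energy (harmonic, 1 atm) in place of electronic energy raises the barrier, counted from the separated molecules, by 14.6 kcal/mol. Treating the low modes after Grimme gives a 24.1 kcal/mol barrier in free energy (low modes after Grimme, 1 atm) above the separated molecules at ωB97M-V/def2-TZVP//B3LYP-D3(BJ)/def2-SVP in the gas phase. A new standard state then brings a 21.6 kcal/mol barrier in free energy (harmonic, 1 M) above the separated molecules at ωB97M-V/def2-TZVP//B3LYP-D3(BJ)/def2-SVP in the gas phase. With the Grimme treatment on top, the figure is a 22.2 kcal/mol barrier in free energy (low modes after Grimme, 1 M) above the separated molecules at ωB97M-V/def2-TZVP//B3LYP-D3(BJ)/def2-SVP in the gas phase.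

Now to where the step leads. The path ends with a reaction energy of -38.5 kcal/mol in electronic energy between the minima at the two ends of the path at B3LYP-D3(BJ)/def2-SVP in the gas phase. The better energies give a reaction energy of -42.5 kcal/mol in electronic energy between the minima at the two ends of the path at ωB97M-V/def2-TZVP//B3LYP-D3(BJ)/def2-SVP in the gas phase. Next stands a reaction energy of -53.7 kcal/mol in electronic energy between the separate, relaxed molecules of the two sides at ωB97M-V/def2-TZVP//B3LYP-D3(BJ)/def2-SVP in the gas phase. The blind forecast of -42.0 kcal/mol for the reaction energy in electronic energy between the separate, relaxed molecules of the two sides at ωB97M-V/def2-TZVP//B3LYP-D3(BJ)/def2-SVP in the gas phase was 11.7 kcal/mol too high.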